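`[Pd+:4]<-1([CH2:1][CH2:3]c2cc(cc(OCCC)c2OC)Cc2c(N)nc(N)nc2)<-[N:5](=C(C)\C(=[N:6]1\c1c(cccc1C)C)C)/c1c(cccc1C)C`

A: The organic partner is an alkyl chain held on Pd4 through C1, and C1-C3 leads to a carbon that carries H3 and an aryl ring. That ring has a methoxy group next to the ring carbon on C3, a propoxy group beside the methoxy, and, opposite the methoxy, a methylene bridge to a pyrimidine ring with two amino groups. `[Pd+:4]<-1([CH2:1][CH2:3]c2cc(cc(OCCC)c2OC)Cc2c(N)nc(N)nc2)<-[N:5](=C(C)\C(=[N:6]1\c1c(cccc1C)C)C)/c1c(cccc1C)C>>[PdH+:4]<-1<-2(<-[N:6](/c3c(cccc3C)C)=C(\C(=[N:5]2\c2c(C)cccc2C)C)C)<-[CH:3](=[CH2:1]1)c1c(OC)c(cc(c1)Cc1c(N)nc(N)nc1)OCCC`

B: The change drawn is a beta-hydride elimination at cationic palladium.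

A: What else sits on the metal?

B: In the starting complex Pd4 holds a diaryl diimine. Each aryl ring, on N5 and on N6, carries methyl groups at both ortho positions, and a methyl sits on each imine carbon of the backbone. The system is a cation with one charge, computed without a counterion.

A: Where do the geometries and energies come from?

B: Energies and coordinates were computed with a neural network potential, OrbMol v2.

A: Which atoms move?

B: In the drawing Pd4-H3 forms while C3-H3 breaks; C3 joins Pd4 as part of the bound alkene. The far end of the new alkene is C1, a methylene group, and the aryl ring stays on C3 throughout.

A: Does the metal already touch H3 before the step begins?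

B: The drawing leaves it out, but at the start H3 and C3 are already held by Pd4, an agostic contact.

A: Which atoms stand opposite each other on the metal?

B: At the start C1 stands across Pd4 from N5, at the end the former H3 from N6, and no rearranged form was examined.

A: Take the shape now. How far does the breaking bond stretch, and where does the new one arrive?

B: C3-H3 moves from 1.27 Å in the starting form to 1.68 Å at the top of the barrier, and Pd4-H3 is 1.54 Å at the top of the barrier and 1.52 Å in the final form.

A: And the carbons?

B: Pd4-C3 runs from 2.23 Å in the starting form to 2.23 Å at the top of the barrier. Pd4-C1 runs from 2.01 Å in the starting form to 2.09 Å at the top of the barrier and to 2.21 Å in the final form. C1-C3 reads 1.41 Å at the top of the barrier, against 1.47 Å in the starting form and 1.37 Å in the final form.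

A: What do the nitrogens do?

B: Pd4-N5 is 2.13 Å in the starting form, 2.10 Å at the top of the barrier and 2.06 Å in the final form. At the top of the barrier Pd4-N6 comes to 2.14 Å; it is 2.08 Å in the starting form and 2.20 Å in the final form.

A: And the angle at the moving hydrogen?

B: The angle C3-H3-Pd4 goes from 87° at the top of the barrier to 70° in the final form.

A: On to the energies. What corrected them?

B: OrbMol v2 approximates ωB97M-V/def2-TZVPD; a small network taught at this level on similar steps corrected the electronic energies.

A: From which point do you count?

B: Numbers mean gas-phase electronic energy, measured from the starting form, if nothing else is said. The step needs a climb of 1.7 kcal/mol in electronic energy to the saddle point and an activation barrier of 1.8 kcal/mol in free energy (298 K, one atmosphere, low modes after Grimme). The barrier belongs to a single starting conformer.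

A: Where does the end lie?

B: The end lies at 0.0 kcal/mol in electronic energy against the start, which counts as level. In free energy at 298 K the end lies at 0.6 kcal/mol against the start. The thermal terms were taken from the potential without the correction.

A: What should a reader keep in mind about these energies?

B: The electronic energies hold no zero-point energy, and a hydrogen moves in this step. One barrier of the step, forward or back, lies near the method's error. This is a single step of the cycle, from a complex treated as already formed.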